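Problem: for the rearrangement `C[O:8][C:6](C)(C)[C:9](=O)[NH:2]O>>C[O:8][C:9](=O)[C:6](C)(C)[NH:2]O`, how high is the barrier, and how long are the four changing bonds at the transition state? The convention of the answer is this: the level is B3LYP-D3/TZVP in the gas phase and the energies are given in electronic energy, unless something else is named; a barrier is counted from the reactant as the data set optimised it on its own. The saddle point and the energies, at B3LYP-D3/TZVP, come from the RGD1 data set, which assigned the saddle point to this reaction with a trained classifier and reports no path followed from it at a DFT level; ours, on the data set's geometries, are the bond orders and charges, at B3LYP-D3(BJ)/def2-SVP.

Solution. Read the reactant `C[O:8][C:6](C)(C)[C:9](=O)[NH:2]O` as drawn. C6 is a carbon with two methyl groups, and it holds the methoxy oxygen O8 and the carbonyl carbon C9. C9 in turn holds the nitrogen N2, which has a hydrogen and a hydroxyl group. In the product `C[O:8][C:9](=O)[C:6](C)(C)[NH:2]O` the two groups have changed places: O8 is bonded to C9, which makes a methyl ester, and N2 is bonded to C6. The bond between C6 and C9 is there on both sides, and so is the carbonyl group.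

The list of changing bonds can be read from this. C6-O8 breaks and N2-C9 breaks. C6-N2 forms and C9-O8 forms. The four reacting atoms C6, O8, C9 and N2 make a ring of four atoms at the saddle point. Three questions are open. What are the four distances there? How far has each bond changed? How high does the energy stand?

On the distances, the calculation gives 2.36 Å for C6-N2 and 1.54 Å for C9-O8 and 2.23 Å for C6-O8 and 1.49 Å for N2-C9 at the transition state. Both contacts of C6 and both contacts of C9 are in this list, and the oxygen can be set against its two carbon partners: C9-O8 at the transition state, 1.54 Å, is shorter than C6-O8, 2.23 Å.

How far has each bond come in bond order? A word on the measure is needed here: charges are IAO charges and bond orders are Wiberg bond orders in the IAO basis, at B3LYP-D3(BJ)/def2-SVP on the data set's geometries. For the methoxy oxygen, C6-O8 stands at 81% of its change in bond order at the transition state, and C9-O8 stands at 61% of its change in bond order. For the nitrogen, N2-C9 stands at 29% of its change in bond order, and C6-N2 stands at 18% of its change in bond order. Comparing the oxygen's bonds with the nitrogen's bonds: at the transition state, N2-C9 is less advanced than C6-O8, and at the transition state, C6-N2 is less advanced than C9-O8. How evenly do the four bonds share the change? The calculation gives a synchronicity of 0.66 at the transition state. Where does the saddle point stand between the two sides? On average, the four forming and breaking bonds have made 47% of their change in bond order on average at the transition state, and this is a central transition state.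

What does the atom that has both weak contacts carry? The calculation gives a charge of 0.25 e on C6 at the transition state, next to a charge of -0.45 e on O8.

Now the energy. For the forward direction the calculation gives a 69.6 kcal/mol barrier in electronic energy at B3LYP-D3/TZVP in the gas phase (above the reactant as the data set optimised it on its own). How do the two sides stand to each other? The calculation gives a reaction energy in electronic energy at B3LYP-D3/TZVP in the gas phase (between the molecules of the two sides, each as the data set optimised it on its own) that comes to -4.8 kcal/mol. For the way back it gives a reverse barrier in electronic energy at B3LYP-D3/TZVP in the gas phase (above the product as the data set optimised it on its own) that comes to 74.4 kcal/mol.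

Answer: a barrier of 69.6 kcal/mol in electronic energy at B3LYP-D3/TZVP in the gas phase (above the reactant as the data set optimised it on its own); C6-N2 at 2.36 Å and C9-O8 at 1.54 Å and C6-O8 at 2.23 Å and N2-C9 at 1.49 Å at the transition state.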